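We start with the bonds that have to change in `C[Si](C)(C)O/[C:8](=[CH:5]/[CH:4]=[N:3]/C)[CH3:6]>>C[Si](C)(C)O[C:8](/[CH:5]=[CH:4]\[NH:3]C)=[CH2:6]`: H6-N3 has to form and H6-C6 has to break. One hydrogen leaves the methyl carbon C6 and ends on the imine nitrogen N3, at the other end of the chain C6, C8, C5, C4, N3. Let us see what that does to the rest of the drawing. C6-C8 rises to a double bond, and C8-C5 drops to a single bond. C5-C4 rises to a double bond, and C4-N3 drops to a single bond. The silyloxy group stays on C8 and the methyl group stays on N3. The step drawn here, read from left to right, is a [1,5] sigmatropic shift of hydrogen from a methyl group, cis to the imine carbon and facing the lone pair of nitrogen, to the nitrogen of a 1-azadiene, giving a dienamine.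

Now let us be clear about what we are comparing. We take the saddle point and the minima on both sides from one optimisation, at B3LYP-D3(BJ)/def2-SVP. Every other level on our board is a single point on those structures. Three questions stand open. How high is the barrier at the level of the optimisation? What do the other two levels give for it? And how far does each of them stand from the level of the optimisation?

We begin with the barriers. Here the level is B3LYP-D3(BJ)/def2-SVP in the gas phase, energies are told in electronic energy and a barrier is measured from the reactant at its lowest located minimum, save where something else is named. Carrying the hydrogen from C6 to N3 takes a barrier of 25.0 kcal/mol in electronic energy above the reactant at its lowest located minimum at B3LYP-D3(BJ)/def2-SVP in the gas phase. The next single point on the board comes out at a barrier of 29.2 kcal/mol in electronic energy above the reactant at its lowest located minimum at B3LYP/6-31G(d)//B3LYP-D3(BJ)/def2-SVP in the gas phase. Beside it we write a barrier of 24.0 kcal/mol in electronic energy above the reactant at its lowest located minimum at PBE0-D3(BJ)/def2-TZVP//B3LYP-D3(BJ)/def2-SVP in the gas phase.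

Now the other end of the path, where the dienamine stands. The optimisation level gives a reaction energy of 1.0 kcal/mol in electronic energy between the reactant and the product, each at its lowest located minimum at B3LYP-D3(BJ)/def2-SVP in the gas phase. The same order of levels continues with a reaction energy of 7.2 kcal/mol in electronic energy between the reactant and the product, each at its lowest located minimum at B3LYP/6-31G(d)//B3LYP-D3(BJ)/def2-SVP in the gas phase. The last entry in this column is a reaction energy of 1.5 kcal/mol in electronic energy between the reactant and the product, each at its lowest located minimum at PBE0-D3(BJ)/def2-TZVP//B3LYP-D3(BJ)/def2-SVP in the gas phase.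

Let us return to the barrier and set each single point beside the level of the optimisation, in the same order. In electronic energy in the gas phase, the change from B3LYP-D3(BJ)/def2-SVP to B3LYP/6-31G(d)//B3LYP-D3(BJ)/def2-SVP raises the barrier, counted from the reactant at its lowest located minimum, by 4.2 kcal/mol. Then comes the second single point. In electronic energy in the gas phase, the change from B3LYP-D3(BJ)/def2-SVP to PBE0-D3(BJ)/def2-TZVP//B3LYP-D3(BJ)/def2-SVP moves the barrier, counted from the reactant at its lowest located minimum, by 1.0 kcal/mol: the two values count as about the same.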